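What sits on or next to the reacting atoms in `[CH:9]#[N+:4][NH-:2].CC(=O)C1=CC(=O)[CH:1]=[CH:3]C1=O>>CC(=O)C1=CC(=O)[C@H:1]2[NH:2][N:4]=[CH:9][C@H:3]2C1=O`? The step drawn here, read from left to right, is a 1,3-dipolar cycloaddition of a nitrile imine to an alkene.

What does the nitrile imine bring? Its three heavy atoms form a chain of C9, N4 and N2. C9 bears one hydrogen, N2 bears one hydrogen, and neither end carries any other group. As drawn, C9 is triply bonded to N4, N4 carries a formal positive charge and N2 a formal negative charge.

What does the alkene bring? Its double bond, C3-C1, lies in a six-membered ring. C1 and C3 each bear one hydrogen, and each is bonded to a ring carbonyl carbon. The two ring carbonyl groups stand opposite each other, and the remaining two ring atoms form a second carbon-carbon double bond. One carbon of that second double bond bears an acetyl group and is bonded to the carbonyl carbon on C3. The other bears hydrogen and is bonded to the carbonyl carbon on C1.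

Which bonds change? Two bonds form: C9-C3 joins the carbon end of the chain to the alkene carbon on the acetyl side, and N2-C1 joins the nitrogen end to the other alkene carbon. C3-C1 drops to a single bond. C9-N4, triple as drawn, is double in the product.

What is new in the product? A five-membered ring of C1, N2, N4, C9 and C3 is fused to the six-membered ring along C3-C1, and no formal charge remains. N2 now bears C1 as well as its hydrogen, C9 now bears C3, and C1 and C3 are drawn as stereocentres, each with one hydrogen.

Counted from the complex of the two partners: electronic energies, gas phase, geometries from B3LYP-D3(BJ)/def2-SVP throughout. A complex of the two molecules lies 10.0 kcal/mol below them at B3LYP-D3(BJ)/def2-SVP, and the saddle point 3.6 kcal/mol below them: counted from the separated molecules the barrier would be negative, so the barriers here count from the complex. One caution: in a basis of this size each partner borrows the other's basis functions once the two are close, which lowers the complex and the transition state by a few kcal/mol against the separated molecules (basis-set superposition). The barrier of this step: 6.4 kcal/mol at B3LYP-D3(BJ)/def2-SVP; 6.8 kcal/mol at B3LYP-D3(BJ)/def2-TZVP; the move, +0.4 kcal/mol. The 285 steps of its class computed alike show +0.7 kcal/mol in the median for that change, eight of ten between +0.1 kcal/mol and +1.5 kcal/mol: this step lies inside that span. What to allow for on a next step of this class computed alike: 0.8 kcal/mol around the barrier at B3LYP-D3(BJ)/def2-SVP with the class's median added, as in eight of ten or more of these steps. On this step itself 6.4 kcal/mol with the median added gives 7.1 kcal/mol, 0.3 kcal/mol from the 6.8 kcal/mol at B3LYP-D3(BJ)/def2-TZVP: within that allowance; without the median added the miss is 0.4 kcal/mol; this step is itself among the 285 steps counted.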